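Take the reaction as drawn, `O=[N+]([O-])c1ccc([C:2]([O:1][CH2:9][CH:7]=[CH2:8])=[CH2:4])cc1>>O=[N+]([O-])c1ccc([C:2](=[O:1])[CH2:4][CH2:8][CH:7]=[CH2:9])cc1`, and find the bonds that have to change: C4-C8 forms and O1-C9 breaks. As drawn, from left to right, this step is a Claisen-type [3,3]-sigmatropic rearrangement of an allyl vinyl or allyl aryl ether, sulfide or amine. What else does the drawing demand of you? C2-O1 rises to a double bond, C9-C7 rises to a double bond, C4-C2 drops to a single bond and C7-C8 drops to a single bond.

Which atoms take part? Trace them round and you meet O1, C2, C4, C8, C7 and C9. At the saddle point these reacting atoms form a ring of six atoms, and its shape is a boat: they lie roughly as in the boat form of cyclohexane, not as in its chair form. Where do these geometries come from? The saddle point and the minima on both sides were optimised at B3LYP-D3(BJ)/def2-SVP, and every other level you meet in this case is a single point on those geometries.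

Two questions are open now. How high is the barrier, and how far does the number differ from level to level? You need the convention in place for both. Energies are given in electronic energy at B3LYP-D3(BJ)/def2-SVP in the gas phase and a barrier is counted from the reactant at its lowest located minimum, unless something else is named.

So how high is it? The calculation gives a barrier that comes to 27.9 kcal/mol in electronic energy above the reactant at its lowest located minimum at B3LYP-D3(BJ)/def2-SVP in the gas phase. And the step from end to end? It carries a reaction energy that comes to -19.1 kcal/mol in electronic energy between the reactant and the product, each at its lowest located minimum at B3LYP-D3(BJ)/def2-SVP in the gas phase.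

Now leave the geometries as they are and move on. What do you get from the next level? You arrive at a barrier that comes to 30.1 kcal/mol in electronic energy above the reactant at its lowest located minimum at B3LYP/6-31G(d)//B3LYP-D3(BJ)/def2-SVP in the gas phase. With B3LYP-D3(BJ)/def2-SVP as the reference, B3LYP/6-31G(d)//B3LYP-D3(BJ)/def2-SVP gives a barrier, counted from the reactant at its lowest located minimum, that is 2.2 kcal/mol higher, in electronic energy in the gas phase. For the step from end to end, you find a reaction energy that comes to -19.5 kcal/mol in electronic energy between the reactant and the product, each at its lowest located minimum at B3LYP/6-31G(d)//B3LYP-D3(BJ)/def2-SVP in the gas phase.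

And the remaining level? Here the single point delivers a barrier that comes to 30.1 kcal/mol in electronic energy above the reactant at its lowest located minimum at PBE0-D3(BJ)/def2-TZVP//B3LYP-D3(BJ)/def2-SVP in the gas phase. With B3LYP-D3(BJ)/def2-SVP as the reference, PBE0-D3(BJ)/def2-TZVP//B3LYP-D3(BJ)/def2-SVP gives a barrier, counted from the reactant at its lowest located minimum, that is 2.2 kcal/mol higher, in electronic energy in the gas phase. The step from end to end then carries a reaction energy that comes to -19.6 kcal/mol in electronic energy between the reactant and the product, each at its lowest located minimum at PBE0-D3(BJ)/def2-TZVP//B3LYP-D3(BJ)/def2-SVP in the gas phase.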